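The reaction as drawn is `[c:8]1csc(c1N(C[CH:5]=[CH2:3])C(=O)c1cn(C)nc1C(F)(F)F)-c1ccccc1>>c1ccccc1-c1sc[c:8]2[CH2:3][CH:5]CN(C(=O)c3cn(nc3C(F)(F)F)C)c12`. C8 is the radical carbon of a thiophene ring, and its neighbour in that ring carries the amide nitrogen. The same nitrogen bears an allyl group, with C5 as its inner alkene carbon and C3 as its terminal methylene carbon, and also a carbonyl group joined to a pyrazole ring with a trifluoromethyl group. A phenyl group sits on the thiophene carbon at the other side of the nitrogen-bearing carbon. The bond C3-C8 forms and C3-C5 drops to a single bond. In the product, C5 carries the radical. As drawn, the step is a six-membered ring closure by an aryl radical on an allyl group.

The forecaster reasoned that a very reactive radical at C8 should add to a terminal alkene carbon with intrinsic ease. It expected the tether to add some cost through poorer orbital overlap. The forecaster thought that the amide substituents would hold the allyl arm fairly near the radical and reduce that penalty. The forecaster assumed that freezing the rotations of the allyl arm would add to the free energy barrier. The forecaster judged that so strongly exothermic a change should give an early transition state, with a long forming bond that the tether would pull in slightly.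

The optimised saddle point has C3-C8 at 2.37 Å at the saddle. The guess of 2.27 Å for C3-C8 turned out 0.10 Å too short. For the alkene bond, the reactant has C3-C5 measuring 1.32 Å at the reactant end and the saddle point has C3-C5 measuring 1.34 Å in the transition structure. The product has C3-C8 of length 1.50 Å at the product end of the path and a C3-C5 distance of 1.49 Å at the product end.

How high is the saddle point? Behind structures and energies stands a neural network potential named OrbMol v2. Barriers start from the starting minimum, as gas-phase free energy (Grimme's treatment of low modes, at 298 K and 1 atm). The closure faces a 4.0 kcal/mol barrier. The blind guess of 8.5 kcal/mol for the barrier ended up 4.5 kcal/mol too high. The product side carries a -40.4 kcal/mol reaction energy, from start to end of the path. The path was traced from a single initial conformer. The potential was fitted to ωB97M-V with def2-TZVPD.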